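A: Start from the drawing. The reactant is `NN(NC(=O)O)C(=O)O`, with labels `N[N:5](N[C:4](O)=[O:7])[C:2](=O)O`. N5 carries an amino group, the carboxyl carbon C2, and a second nitrogen that leads on to C4. C4 bears a hydroxyl group and the doubly bonded O7.

B: And the product?

A: `N[N:5]1N[C@:4]1(O)[O:7][C:2](=O)O`. N5 is now joined to C4, so a ring of three atoms has closed: N5, the neighbouring nitrogen and C4. The carboxyl carbon C2 has left N5 and sits on O7.

B: Bond by bond, then.

A: N5-C4 forms. C2-O7 forms. N5-C2 breaks. C4-O7 drops to a single bond. The reacting atoms N5, C4, O7 and C2 form a ring of four atoms at the transition state.

B: Nothing is computed for this case yet. Where does a number for the barrier come from?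

A: From reactions with the same bond changes. What makes these reactions one class: N5-C4 and C2-O7 form, N5-C2 breaks, and C4-O7 changes its bond order; one reactant molecule; the RGD1 data set, computed anew at B3LYP-D3(BJ)/def2-SVP. Nothing else is shared by rule. The numbers of the class are counted over the 33 reactions of this class from the RGD1 data set that we have computed anew, each with a path of our own that joins its two ends.

B: How close does such a card come when it is tried on its own members? And on what footing do the energies stand?

A: The footing is this: unless something else is named, an energy here is an electronic energy at ωB97M-V/def2-TZVP on geometries from B3LYP-D3(BJ)/def2-SVP in the gas phase, and a barrier is counted from the minimum at the reactant end of the path. Tried on itself, the card shows a mean absolute error of 6.2 kcal/mol for the card's own estimate of the barrier in electronic energy (the median of the other members), each member left out in turn.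

B: How often does it land close?

A: By the count, for 15% of the members the left-out estimate lies within two kcal/mol of the calculated barrier.

B: Now the anchor itself.

A: The card has a median barrier of the class of 67.8 kcal/mol in electronic energy above the minimum at the reactant end of the path. Toward the upper end stands a 90th-percentile barrier of the class of 78.5 kcal/mol.

B: That median is a number of the card. What does the card say for our reaction?

A: Here, the class card's estimate of 67.7 kcal/mol for the barrier in electronic energy above the minimum at the reactant end of the path at ωB97M-V/def2-TZVP//B3LYP-D3(BJ)/def2-SVP in the gas phase, made without this reaction, came out 12.4 kcal/mol too low.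

B: What did the calculation itself find for this reaction?

A: The saddle point lies at a barrier of 80.1 kcal/mol in electronic energy above the minimum at the reactant end of the path at ωB97M-V/def2-TZVP//B3LYP-D3(BJ)/def2-SVP in the gas phase. Across the whole path there is a reaction energy of 45.6 kcal/mol in electronic energy between the minima at the two ends of the path at ωB97M-V/def2-TZVP//B3LYP-D3(BJ)/def2-SVP in the gas phase.

B: Where along the path does the saddle point sit?

A: A word on terms: by bond order is meant the Wiberg bond order in the IAO basis, at B3LYP-D3(BJ)/def2-SVP. On that basis, the transition state is late.

B: Which of the two new bonds has come further?

A: In the optimised structure, at the transition state, N5-C4 is further along than C2-O7.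

B: Lengths, then. What does the card offer for the migrating carbon's two bonds?

A: It has a median C2-O7 length of 1.81 Å at the transition states of the class and a median N5-C2 length of 1.72 Å. It also has a 90th-percentile C2-O7 length of 1.90 Å.

B: And the estimates for this reaction, bond by bond?

A: For the ring-closing bond, the class card's estimate of 1.49 Å for N5-C4 at the transition state, made without this reaction, came out exactly right. For the bond to oxygen, the class card's estimate of 1.81 Å for C2-O7 at the transition state, made without this reaction, came out 0.07 Å too short. For the breaking bond, the class card's estimate of 1.72 Å for N5-C2 at the transition state, made without this reaction, came out 0.12 Å too short.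

B: Give me the calculated lengths side by side.

A: This reaction's own saddle point has 1.49 Å for N5-C4 and 1.88 Å for C2-O7 and 1.84 Å for N5-C2 at the transition state.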